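`[C-:7]#[N+:9][NH:4][CH3:8]>>[C:7]1([CH3:8])=[N:9][NH:4]1`

Of the three atoms in the chain that runs from the terminal carbon through the central nitrogen to the amino nitrogen, and the methyl carbon beside them, whose charge turns more negative than any other on the way to the transition state?

As drawn, the reactant `[C-:7]#[N+:9][NH:4][CH3:8]` is an isocyanide whose nitrogen is bonded to a methylamino group. The product `[C:7]1([CH3:8])=[N:9][NH:4]1` is a three-membered ring of one carbon and two nitrogens, with the methyl group on the ring carbon. C8-C7 forms, N4-C7 forms and C8-N4 breaks.

The IAO charges on the labelled atoms, at B3LYP-D3(BJ)/def2-SVP, in e, each at the reactant end of the path, at the transition state and at the product end: N9 -0.04, -0.17, -0.22; C7 -0.15, 0.00, 0.28; C8 -0.27, -0.33, -0.42; N4 -0.25, -0.23, -0.37.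

N9 is the central nitrogen of the isocyanide, drawn with a formal positive charge between the terminal carbon and the amino nitrogen, and on the way to the transition state N9 has become more negative by 0.13 e: the largest such shift among the labelled atoms.

C7 is the terminal carbon, drawn with a formal negative charge and bonded to N9 alone in the reactant, and on the way to the transition state C7 has become more positive by 0.15 e: the largest such shift among the labelled atoms.

Of the whole shift in charge on the labelled atoms the larger part lies after the transition state.

The Wiberg bond orders (IAO basis, at B3LYP-D3(BJ)/def2-SVP) of the bonds that change, again at the reactant end of the path, the transition state and the product end: C8-C7 0.02, 0.55, 1.03; N4-C7 0.15, 0.65, 1.01; C8-N4 1.00, 0.40, 0.04; C7-N9 2.58, 1.98, 1.89.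

A synchronicity of 1 would mean that the bonds that form or break (C8-C7, N4-C7 and C8-N4) have all gone through the same share of their change in bond order at the transition state; it is 0.95, and the bonds that only change their order are not counted in it.

Added up over the changing bonds that end at one atom, the Wiberg orders at the reactant end of the path, at the transition state and at the product end come to: C7 (C8-C7, N4-C7 and C7-N9): 2.75, 3.18, 3.93, at the transition state neither lowest nor highest by as much as 0.10.

For the passage of the methyl group from N4 to C7 with closure of the ring, the calculation gives a barrier of 85.9 kcal/mol in electronic energy above the minimum at the reactant end of the path at ωB97M-V/def2-TZVP//B3LYP-D3(BJ)/def2-SVP in the gas phase.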